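I start where the forecaster started: it could see the drawn structures, the bonds that change and what was asked, and it saw no number from the calculation. Here is the step as drawn: `c12c(-c3oc(cc3)/C=N/N[C@@H]3C[N:6](C[C@@H](C3)C(O)=O)CCC[CH2:5][Br:1])cccc1cccc2>>c12c(c(ccc2)-c2oc(cc2)/C=N/N[C@@H]2C[N+:6]3([CH2:5]CCC3)C[C@H](C(O)=O)C2)cccc1.[Br-:1]`. The drawing shows a cyclisation in which an amine drives out bromide from its own chain.

The reactant has a six-membered ring with one nitrogen in it. The product has a second ring of five atoms, with a positive charge on the nitrogen shared by both rings, and bromide stands apart as an anion. N6-C5 forms and C5-Br1 breaks.

A chemist with only that drawing has to reason from the parts. The forecaster reasoned that a neutral molecule would become an ion pair here, and that in the gas phase nothing would shield the growing charges. It expected a late transition state because the bromide would have to be pulled well away before the new bond could pay for it. The forecaster judged C5 an open primary carbon and bromide a good leaving group. It thought the nitrogen a fairly basic amine. The forecaster judged the tether to be of the right length, though it expected the chain to bend the attack somewhat out of line. The forecaster judged its barrier against simple cases between two separate molecules. It expected C5-Br1 to be clearly stretched and N6-C5 to be fairly advanced, given the late transition state and the short tether.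

Now the calculation.

Both geometries and energies are those of a neural network potential named OrbMol v2.

Gas-phase electronic energy is meant, counted from the minimum on the reactant side.

For this ring closure the calculation yields a barrier of 26.4 kcal/mol. The blind forecast of 25.0 kcal/mol for the barrier ended up 1.4 kcal/mol too low. The energy balance of the step comes out as a 1.6 kcal/mol reaction energy, between the two end minima, with the products together as an ion pair. The barrier rests on a single starting conformer.

Next, the geometry. GFN2-xTB gave the Wiberg bond orders. The two changing bonds show an N6-C5 bond order of 0.37 at the saddle and a C5-Br1 bond order of 0.51.

The bond to bromine comes in at a C5-Br1 distance of 1.95 Å in the path's first minimum, and next to that stands a C5-Br1 distance of 2.55 Å at the transition state. The guess of 2.60 Å for C5-Br1 was 0.05 Å too long.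

The bond to nitrogen remains, with N6-C5 measuring 1.51 Å in the path's last minimum and an N6-C5 distance of 1.99 Å at the saddle point. The guess of 2.02 Å for N6-C5 ended up 0.03 Å too long. The potential approximates ωB97M-V with def2-TZVPD. The reaction energy is uphill only because nothing solvates the ions in the gas phase: in a polar solvent such a ring closure runs downhill, to the ammonium salt.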